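As drawn in `CO/[C:4](=[N:5]\C)[N-:6][N+:8]#[C:7]C1CCC1>>CO[c:4]1[n:5](C)[c:7](C2CCC2)[n:8][n:6]1`, a methyl group sits on N5 and a cyclobutyl group on C7, and these two atoms are the ones that become bonded. As drawn, from left to right, this step is a ring closure of an N-imidoyl nitrile imine to a 4H-1,2,4-triazole. C4 stands next to N5 and carries a methoxy group. The reactant is an open chain between its methyl and cyclobutyl groups, neutral overall, with a formal negative charge on N6 and a formal positive charge on N8. Within that chain, C4-N5 is drawn as a double bond, N6-C4 as a single bond and C7-N8 as a triple bond. The product is a neutral five-membered ring of two carbons and three nitrogens, and its drawing carries no formal charge. The one new bond is C7-N5, and it closes that ring. No bond is gone outright as drawn. N5 and C7 each have two neighbours in the reactant and three in the product. In a drawing of the product with localised bonds, C4-N5 drops to a single bond, N6-C4 rises to a double bond, and C7-N8 drops to a double bond. The class is one in which one molecule becomes another; both reaction energies are differences between the reactant and the product, each at its lowest located minimum, product side less reactant side; the geometries, the harmonic frequencies and the energies all come from one level, B3LYP-D3(BJ)/def2-SVP in the gas phase. The electronic reaction energy of this step, -52.1 kcal/mol, becomes -50.0 kcal/mol with zero-point energy: the correction amounts to +2.1 kcal/mol. Every vibration keeps some energy even at absolute zero, its zero-point energy, and the correction is the change of that energy; the number of molecules stays the same, so no free motion is traded for vibration: the correction comes from vibrations that have grown stiffer or softer. Leaving the class aside and counting all 17,607 computed steps in which one molecule becomes another, none larger than 26 non-hydrogen atoms, the corrections have 0.0 kcal/mol as their median, and four in five of them lie from -0.9 kcal/mol to +1.9 kcal/mol; so the rule by the count of molecules reads, for a step of no known class: its electronic reaction energy unchanged, with 1.9 kcal/mol as the margin. In this class by itself 65 steps are counted: a median correction of +2.4 kcal/mol, with four in five from +2.1 kcal/mol to +2.7 kcal/mol; this step lies at the lower end of that range. Knowing the class sharpens the estimate: add 2.4 kcal/mol to the electronic reaction energy of a further step to reach the one with zero-point energy, margin 0.3 kcal/mol, and at least four in five of the counted corrections lie that near the median; it is the correction's spread that the margin measures: how accurate the reaction energy is at this level is another matter. Worked on this step, the rule by the count of molecules keeps -52.1 kcal/mol; the calculation has -50.0 kcal/mol; the two lie 2.1 kcal/mol apart, outside the count's margin of 1.9 kcal/mol. The class's rule on this step: -52.1 kcal/mol plus 2.4 kcal/mol gives -49.7 kcal/mol, which lies 0.3 kcal/mol from the computed -50.0 kcal/mol, inside the class's margin of 0.3 kcal/mol; the nearer estimate is the class's.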